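Start with what is drawn: `N(c1cc(ccc1)C#C)c1ncnc2c1cc(NC(/[CH:7]=[CH:1]/CNC1CC1)=O)c(OC)c2.[CH:6]1[CH:9]=[CH:3]C[CH:8]=1>>c1nc(Nc2cc(C#C)ccc2)c2cc(c(OC)cc2n1)NC([C@@H:7]1[C@H:8]2[CH:6]=[CH:9][C@@H:3]([C@H:1]1CNC1CC1)C2)=O`. On the left stand the substrate, with its amide side chain on a large ring system, and the cyclopentadiene. The alkene of the side chain has C7 next to the amide carbonyl and C1 next to the methylene that carries the cyclopropylamino group. In the cyclopentadiene, C3 and C8 are the two ends of the diene, C9 and C6 are the inner carbons, and a methylene joins C3 to C8. On the right, C1-C3 and C7-C8 are new bonds, and the two molecules are joined at both alkene carbons. C7-C1, C3-C9 and C6-C8 each drop to a single bond, and C9-C6 turns into a double bond. As drawn, the step is a Diels-Alder reaction.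

The forecaster had the drawings, the bonds that change, the method and the questions, but no number. The forecaster reasoned that the amide would be a weaker acceptor than an ester or a ketone. It expected the aminomethyl group on C1 to stand in the way of the diene. Both points should raise the barrier above that of an acrylate. The forecaster also reasoned that contact between the partners would be partly lost at the transition state and would add to the cost.

The forecaster reasoned that the carbonyl would polarize the alkene and make C1 the electrophilic end. It expected C1-C3 to be shorter than C7-C8 at the transition state. It expected only a small gap between them, since C1 would be hindered by its substituent and the amide would be a modest acceptor. On those lines it guessed a barrier and a length for each of the two new bonds.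

Both geometries and energies are those of OrbMol v2, which is a neural network potential. The potential was trained to match ωB97M-V/def2-TZVPD. Geometries and energies both carry a correction from a small network trained on similar steps at the potential's target DFT level. Counting starts at the complex of both partners, with gas-phase electronic energy. The calculation shows a 21.9 kcal/mol barrier for this step. The blind forecast of 21.0 kcal/mol for the barrier proved 0.9 kcal/mol too low. Set beside that, the step as a whole comes with a -21.2 kcal/mol reaction energy from start to end of the path. One conformer and arrangement of the partners was followed, and a lower one is not ruled out.

Now the saddle point itself. GFN2-xTB yielded both the charges and the Wiberg bond orders. The old alkene there has a bond order of 1.46 for C7-C1 at the saddle point. In the diene part the computation gives a bond order of 1.43 for C3-C9, a bond order of 1.48 for C6-C8 and a bond order of 1.41 for C9-C6. The two new bonds sit at a bond order of 0.38 for C1-C3 and a bond order of 0.29 for C7-C8.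

Next come the distances, beginning with the alkene carbon that carries the aminomethyl group. The saddle point has C1-C3 at 2.13 Å at the saddle point, set beside C1-C3 measuring 1.56 Å at the end of the path. The blind forecast of 2.17 Å for C1-C3 in the transition state turned out 0.04 Å too long. On the amide side, the optimised structure has a C7-C8 distance of 2.27 Å in the transition structure, set beside a C7-C8 distance of 1.57 Å in the path's last minimum. The blind guess of 2.30 Å for C7-C8 at the saddle came out 0.03 Å too long. The carbonyl group on the alkene lies away from the diene (exo), and the other approach is not told here.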